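A: Here is the step: `c1ccc([C@H:8]2[CH:9]=[CH:2][CH2:5]2)nc1>>c1ccc(/[CH:8]=[CH:9]\[CH:2]=[CH2:5])nc1`. One bond has to be broken, C8-C5, and no pair of atoms gets a link it lacked: C8-C9 rises to a double bond, C2-C5 rises to a double bond, and C9-C2 drops to a single bond.

B: What does the reactant look like around those atoms?

A: A four-membered ring of carbons, C8, C9, C2 and C5, with its double bond between C9 and C2. C5 is the methylene of the ring, and C8 carries one hydrogen and a six-membered ring with one nitrogen, attached through the carbon next to that nitrogen.

B: So C8 is the stereocentre as drawn. What becomes of it?

A: In the product C8 has three neighbours, C9, a hydrogen and the nitrogen ring, and the stereocentre is gone.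

B: And the chain in the product?

A: An open chain of four carbons, C8, C9, C2 and C5, joined as the ring joined them, with a double bond at each end and C5 as a terminal methylene. The nitrogen ring stands on C8, at one end of the diene.

B: Is the geometry of that double bond drawn?

A: Yes: the C8-C9 double bond is drawn with the nitrogen ring and C2 on the same side.

B: And the nitrogen ring itself?

A: It holds no labelled atom, and it is drawn alike on both sides of the reaction.

B: So the count of double bonds outside that ring goes from one to two, at the price of one bond of the four-membered ring. How high is the barrier to that opening?

A: Energies are electronic, at B3LYP-D3(BJ)/def2-SVP; the barrier is counted from the minimum at the reactant end of the path; each number in a solvent rests on single points at the gas-phase geometries and is set against the gas phase; 0.5 kcal/mol or less counts as about the same. In the calculation, the ring opening has a barrier of 34.3 kcal/mol in the gas phase.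

B: In acetonitrile the conductor-like model lowers the barrier by 0.2 kcal/mol and SMD raises it by 0.3 kcal/mol: both count as about the same as in the gas phase.

A: In toluene the conductor-like model lowers the barrier by 0.1 kcal/mol and SMD raises it by 0.5 kcal/mol: both count as about the same as in the gas phase.

B: Between the two solvents in the conductor-like model the barrier differs by 0.1 kcal/mol, which counts as about the same.

A: The charges are IAO charges.

B: The labelled atoms are the four carbons of the four-membered ring as drawn, C8, C9, C2 and C5; at them C8-C5 breaks, C8-C9 and C2-C5 rise to double bonds, and C9-C2 drops to a single bond.

A: The labelled atoms bear about as much charge, whatever its sign, at the transition state as at the reactant end of the path.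

B: Take 100 steps computed alike whose labelled atoms bear about as much charge, signs aside, at the transition state: acetonitrile in the conductor-like model lowers the barrier in 51 of them, leaves it about the same in 33 and raises it in 16; this step is among the 33 with about the same barrier; in SMD acetonitrile leaves this step's barrier about the same.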